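How far along its path does the saddle point lie in the step `C/[CH:2]=[N+:9](/C)[O-:5].CC(C)(Br)[CH:8]=[O:1]>>CC(C)(Br)[C@@H:8]1[O:5][N:9](C)[C@H:2](C)[O:1]1`, and where does that stand among steps of its own kind?

Start with the bonds that have to be made and broken. C2-O1 forms, joining a carbon of one molecule to an oxygen of the other. O5-C8 forms, joining the remaining oxygen to the remaining carbon. Two drawn double bonds change as well: C2-N9 drops to a single bond, and O1-C8 drops to a single bond. Neither of these two is lost, since C2 stays attached to N9 and C8 stays attached to O1.

Now look at the molecules. The first partner, `C/[CH:2]=[N+:9](/C)[O-:5]`, is the nitrone. Its three atoms C2, N9 and O5 stand in a row, with a double bond from C2 to N9, a formal positive charge on N9 and a formal negative charge on O5. The second partner, `CC(C)(Br)[CH:8]=[O:1]`, is an aldehyde, with C8 doubly bonded to O1. The product, `CC(C)(Br)[C@@H:8]1[O:5][N:9](C)[C@H:2](C)[O:1]1`, carries no formal charges. Its ring has five atoms: C2, O1, C8, O5 and N9. The nitrogen-oxygen bond of the nitrone stays in place and is now part of that ring.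

As drawn, from left to right, this step is a 1,3-dipolar cycloaddition of a nitrone to a carbonyl group.

Follow the atoms round the ring and you can see how the two molecules are joined. The two ends of the nitrone, C2 and O5, span the two atoms of the carbonyl group. The carbon end C2 goes to the oxygen O1, and the oxygen end O5 goes to the carbon C8. Both new bonds are therefore carbon-oxygen bonds.

Next, see what each reacting atom bears. C2 carries a methyl group and one hydrogen. N9 carries a methyl group. C8 carries one hydrogen, and right next to it stands a carbon that bears a bromine atom and two methyl groups. O1 and O5 carry no groups at all. In the product, C2 and C8 are both stereocentres as drawn. The transition state on this path has the exo shape.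

How far a bond has come means the share that it has made of its change in Wiberg bond order between the path's two ends; energies are electronic, at B3LYP-D3(BJ)/def2-SVP, in the gas phase, counted from the complex of the two partners.

The barrier comes to 16.5 kcal/mol, the reaction energy to -6.8 kcal/mol.

At the saddle point C2-O1 measures 1.99 Å (bond order 0.35) and O5-C8 measures 1.82 Å (bond order 0.51).

The 31 steps of its class, computed alike, have a median of 47% for how far the two forming bonds have come at the saddle point, and eight of ten lie between 44% and 49%; here it is 46% on the mean: this step lies inside that span.

These steps split at their median reaction energy, -6.6 kcal/mol: the more downhill half has its saddle points at a median of 46%, the other half at 47%: within a point of each other: in this class the two halves do not part; this step is of the more downhill half.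

Three classes computed alike, in the order of their median reaction energies, each with that median and with the median of how far the bonds have come at its saddle points: a 1,3-dipolar cycloaddition of an azide to an alkyne, 156 steps: -66.5 kcal/mol, 22%; a transfer of two hydrogens from formic acid to a carbonyl group, drawn as one step, 138 steps: -16.9 kcal/mol, 42%; this step's class, 31 steps: -6.6 kcal/mol, 47%.

Within 3 points of the median of this step's class: there lie eight of ten or more of its steps, and so much a next step of the class has to allow for.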